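Exam question: for the step drawn here, state what changes between its two sides and how far apart those two sides lie in numbers.

In `C[N-:7][N+:9]#[C:6]C(F)(F)F` a methyl group sits on N7 and a trifluoromethyl group on C6, and in `CCC[CH:4]=[CH2:5]` a propyl chain sits on C4, while C5 is a methylene end. The whole step as drawn is `C[N-:7][N+:9]#[C:6]C(F)(F)F.CCC[CH:4]=[CH2:5]>>CCC[C@H:4]1[N:7](C)[N:9]=[C:6](C(F)(F)F)[CH2:5]1`. As drawn, from left to right, this step is a 1,3-dipolar cycloaddition of a nitrile imine to an alkene.

The left side holds two separate molecules. One is an open chain of C6, N9 and N7, with a triple bond drawn between C6 and N9, a positive formal charge on N9 and a negative formal charge on N7. The other is a terminal alkene, its double bond lying between C4 and C5. The right side holds one molecule, `CCC[C@@H:4]1[CH2:5][C:6](C(F)(F)F)=[N:9][N:7]1C`, which carries no formal charges and contains a five-membered ring of C4, N7, N9, C6 and C5.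

Two bonds are new on that side. C6-C5 forms, joining the carbon with the trifluoromethyl group to the methylene end. N7-C4 forms, joining the nitrogen with the methyl group to the carbon with the propyl chain. No bond is gone outright. C5-C4 drops to a single bond, and C6-N9, triple on the left, is drawn double on the right. C4 is a stereocentre in the product, drawn as one configuration.

The level is B3LYP-D3(BJ)/def2-SVP in the gas phase, for geometries and harmonic frequencies too; in this class two molecules become one; both reaction energies are taken between the separate, relaxed molecules of the two sides, the reactant side's energy being taken off the product side's; each species counts as an ideal gas at 1 atm, 298.15 K. A correction of +20.1 kcal/mol leads from this step's reaction energy of -71.8 kcal/mol in electronic energy to -51.7 kcal/mol in free energy. +16.6 kcal/mol is the entropy term by itself: two freely moving molecules have become one, which trades translation and rotation for vibration; zero-point energy and thermal enthalpy make up the other +3.5 kcal/mol of the correction. Leaving the class aside and counting all 22,021 computed steps in which two molecules become one, none larger than 28 non-hydrogen atoms, the corrections centre on a median of +18.1 kcal/mol, with four in five between +16.1 kcal/mol and +19.7 kcal/mol; so a step of no known class is estimated by its electronic reaction energy plus 18.1 kcal/mol, with 2.0 kcal/mol as the margin. The margin is too narrow for some kinds of joining, though, whose correction is only about 15 kcal/mol. In this one class 324 steps are counted: median correction +19.0 kcal/mol, four fifths of them between +18.1 kcal/mol and +20.4 kcal/mol; this step's own correction lies inside that range. On a further step of the class the estimate of the reaction energy in free energy is its electronic reaction energy plus 19.0 kcal/mol, give or take 1.4 kcal/mol, as far as that range reaches from the median; such a margin covers the correction alone and says nothing of how accurate either reaction energy is. Worked on this step, the rule by the count of molecules gives -53.7 kcal/mol; computed: -51.7 kcal/mol; 2.0 kcal/mol apart, inside the count's margin of 2.0 kcal/mol. Worked with the class's median, -71.8 kcal/mol plus 19.0 kcal/mol comes to -52.8 kcal/mol, 1.1 kcal/mol from the computed -51.7 kcal/mol, inside the class's margin of 1.4 kcal/mol; the nearer estimate is the class's.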